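Student: When these two molecules trade two hydrogens through a ring, where along the path do the bonds change, and how high is the climb?

Start with what the drawings show. The acceptor is `N[CH:5]=[O:2]`: its carbon C5 carries an amino group, one hydrogen and the doubly bonded oxygen O2. The donor is `[H]/N=C\[NH:4][NH2:1]`: N4 bears the hydrogen H4 and is joined on one side to the carbon of an imine group and on the other side to N1, a terminal amino nitrogen that bears H1 and a further hydrogen. On the way to `N[CH2:5][OH:2]` and `[H]/N=C\[N:4]=[N:1]/[H]`, two bonds form and two break. C5-H4 forms and O2-H1 forms, while H4-N4 breaks and H1-N1 breaks. N4-N1 rises to a double bond and C5-O2 drops to a single bond. The reacting atoms make a ring of six at the transition state.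

A forecaster who saw only these structures tried to think the step through. The forecaster reasoned that H1 sits on an unconjugated amino nitrogen and moves to a basic oxygen, so that this transfer should meet the smaller resistance. It thought that delivery of H4 to carbon would be the harder event, and it expected the oxygen to take up H1 before the bond from H1 to N1 gave way. The forecaster judged that carbon is a reluctant acceptor of a hydride-like hydrogen, but it expected the amino group on C5 and the drive toward the new nitrogen-nitrogen double bond to keep the barrier in check; it was probably mistaken about the amino group, since amide resonance makes C5 a poorer hydride acceptor. The forecaster concluded that the transfer to oxygen would be largely done while the bond to carbon was only partly made, so that the transition state should lie past the midpoint. It expected a single barrier with all the bond changes in one sweep.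

Now walk the path. Two conventions come before any number. For the energies, the level is B3LYP-D3(BJ)/def2-SVP in the gas phase and the energies are given in electronic energy, unless something else is named; a barrier is counted from the complex of the two partners. For the bonding, the charges are IAO charges and the bond orders are of Wiberg's kind, in the IAO basis.

Look at the reactant end, where both hydrogens still sit on their nitrogens and face their targets across the ring: at 1% of the stretch of the path in which the bonds change the electronic energy at B3LYP-D3(BJ)/def2-SVP in the gas phase is 27.9 kcal/mol above the complex of the two partners, with C5-H4 at 1.93 Å (bond order 0.03), O2-H1 at 1.76 Å (0.07), H4-N4 at 1.01 Å (0.87), H1-N1 at 1.01 Å (0.85).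

The next thing to ask is where the summit stands. In the calculation, the transition state comes at 39% of the stretch of the path in which the bonds change. The summit amounts to a barrier of 70.5 kcal/mol in electronic energy above the complex of the two partners at B3LYP-D3(BJ)/def2-SVP in the gas phase. A single-point energy on the same geometry gives a barrier of 78.3 kcal/mol in electronic energy above the complex of the two partners at ωB97M-V/def2-TZVP//B3LYP-D3(BJ)/def2-SVP in the gas phase. On the height: the blind forecast of 32.0 kcal/mol for the barrier in electronic energy above the complex of the two partners at B3LYP-D3(BJ)/def2-SVP in the gas phase was 38.5 kcal/mol too low. As for the place of the summit, the blind forecast that the transition state would be late does not hold: judged by how far the bond changes have come, the transition state is central.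

How do the four bonds to hydrogen share the stretch? On the forming side, along the path O2-H1 and C5-H4 change together. On the breaking side, along the path H1-N1 and H4-N4 change together. The blind forecast that O2-H1 would change before H1-N1 along the path stays open: the calculation does not settle it. Concerning the overall course, the forecast that the path would run in one stage holds: along the path the bonds change in one stage.

Finally, look beyond the summit, where the hydrogens sit on C5 and O2 and the donor nitrogens have let go: at 76% of the stretch of the path in which the bonds change the electronic energy at B3LYP-D3(BJ)/def2-SVP in the gas phase is 54.7 kcal/mol above the complex of the two partners, with C5-H4 at 1.11 Å (bond order 0.87), O2-H1 at 0.98 Å (0.78), H4-N4 at 1.87 Å (0.06), H1-N1 at 1.81 Å (0.09).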